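`O=C1CC[N+:5](=[CH2:1])[N-:2]1.C/[CH:7]=[CH:6]\OC(F)(F)F>>C[C@H:7]1[CH2:1][N:5]2CCC(=O)[N:2]2[C@H:6]1OC(F)(F)F`

`O=C1CC[N+:5](=[CH2:1])[N-:2]1.C/[CH:7]=[CH:6]\CC#N>>C[C@@H:7]1[CH2:1][N:5]2CCC(=O)[N:2]2[C@@H:6]1CC#N`

Each of the two reactions drawn here, read from left to right, is a 1,3-dipolar cycloaddition of an azomethine imine to an alkene.

Single change between the two structures: the group on C6. In the trifluoromethoxy member that group is trifluoromethoxy, joined to C6 through its oxygen; in the cyanomethyl member it is cyanomethyl, joined to C6 through a methylene carbon that carries the cyano group.

Everything else is shared. The azomethine imine is the same molecule in both: a five-membered ring with two adjacent nitrogens and a carbonyl group. Its reacting atoms are C1, N5 and N2. C1 is a methylene outside the ring, double-bonded to N5, which has the formal plus charge; N2 has the formal minus charge and is bonded to the carbonyl carbon. The alkene's double bond is C7-C6. C7 carries a methyl group, C6 the varied group, and each has one hydrogen.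

Same bond changes in both members. C1-C7 forms and N2-C6 forms. C1-N5 drops to a single bond, and C7-C6 drops to a single bond. No bond breaks outright.

Note the position: the varied group sits directly on a reacting atom, C6 being one end of the new N2-C6 bond.

Each product is a neutral bicycle of two five-membered rings sharing the nitrogen-nitrogen bond. The new ring runs through C1, C7, C6, N2 and N5, with the methyl group on C7 and the varied group on C6.

No lower barrier is named where the two lie within 1.0 kcal/mol; every barrier below is an electronic energy in the gas phase; a barrier means, for both members, the height above the separated molecules; both levels use one set of geometries, optimised at B3LYP-D3(BJ)/def2-SVP.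

For the trifluoromethoxy member the barrier at B3LYP-D3(BJ)/def2-SVP is 6.3 kcal/mol, for the cyanomethyl member it is 2.2 kcal/mol; between the two lies a gap of 4.1 kcal/mol, the cyanomethyl member being the lower.

The trifluoromethoxy member comes to a barrier of 12.1 kcal/mol at B3LYP-D3(BJ)/def2-TZVP, the cyanomethyl member to one of 7.4 kcal/mol, a gap of 4.7 kcal/mol with the cyanomethyl member as the lower.

With the change of level the trifluoromethoxy member's barrier moves by +5.8 kcal/mol and the cyanomethyl member's by +5.2 kcal/mol; the cyanomethyl member's barrier less the trifluoromethoxy member's makes a gap of -4.1 kcal/mol before the change and of -4.7 kcal/mol after, a move of 0.6 kcal/mol.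

With 66 pairs of 96 reactions of this class counted, 4.6 kcal/mol is the median size of a barrier's move and 0.4 kcal/mol that of a gap's; eight of ten gaps move by 0.7 kcal/mol or less; where the gap is called at B3LYP-D3(BJ)/def2-SVP, in 42 pairs, the order holds at B3LYP-D3(BJ)/def2-TZVP in 38, turns in none and is too close to call in 4; this pair is among those counted.

With a further pair of the class in view, the gap at B3LYP-D3(BJ)/def2-SVP stands for the gap at B3LYP-D3(BJ)/def2-TZVP, give or take 0.7 kcal/mol in eight cases of ten; against a gap's 0.4 kcal/mol, a barrier's own median move is 4.6 kcal/mol: twice as much or more; these numbers leave aside how near either level comes to the truth.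

For this pair the gap's move is 0.6 kcal/mol: within the 0.7 kcal/mol that covers eight cases of ten; the pair's order holds: the cyanomethyl member has the lower barrier at B3LYP-D3(BJ)/def2-SVP and at B3LYP-D3(BJ)/def2-TZVP.

How often such an estimate holds was counted on some computed cases of the class; for further cases it may hold less often.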